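`COC(=O)C[C:7]#[N+:8][S-:2].CO[CH:5]=[CH2:4]>>COC(=O)C[C:7]1=[N:8][S:2][C@@H:5](OC)[CH2:4]1`

`Fc1ccccc1[C:7]#[N+:8][S-:2].CO[CH:5]=[CH2:4]>>CO[C@@H:5]1[S:2][N:8]=[C:7](c2ccccc2F)[CH2:4]1`

The two reactions drawn here belong to one class: read from left to right, each is a 1,3-dipolar cycloaddition of a nitrile sulfide to an alkene.

One change separates the two structures: the group on C7. In the (methoxycarbonyl)methyl member C7 carries a methylene bearing a methyl ester; in the 2-fluorophenyl member it carries a benzene ring with fluorine on the ring carbon next to the point of attachment. That group sits directly on C7, an atom that gains a bond. Everything else is the same in both. The nitrile sulfide is the chain C7, N8, S2: carbon triply bonded to nitrogen, formal plus on N8, formal minus on S2. The partner in both is methyl vinyl ether, with the methoxy group on C5 and C4 as the bare methylene end of the double bond. Two bonds form: C7-C4 and S2-C5. C4-C5 drops to a single bond. C7-N8 is drawn triple on the left and double on the right. No bond breaks outright. Each product is a neutral five-membered ring of one sulfur, one nitrogen and three carbons. In it the group stays on C7, now doubly bonded to N8, and the methoxy group stays on C5, next to S2.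

A barrier means, for both members, the height above the separated molecules; all barriers here are electronic energies in the gas phase; a gap is called only where it is larger than 1.0 kcal/mol; both levels use one set of geometries, optimised at B3LYP-D3(BJ)/def2-SVP.

The (methoxycarbonyl)methyl member comes to a barrier of 2.1 kcal/mol at B3LYP-D3(BJ)/def2-SVP, the 2-fluorophenyl member to one of 4.4 kcal/mol; the (methoxycarbonyl)methyl member's is the lower by 2.3 kcal/mol.

For the (methoxycarbonyl)methyl member the barrier at ωB97M-V/def2-TZVP is 7.7 kcal/mol, for the 2-fluorophenyl member it is 9.5 kcal/mol: the (methoxycarbonyl)methyl member has the lower barrier, by 1.8 kcal/mol.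

With the change of level the (methoxycarbonyl)methyl member's barrier moves by +5.6 kcal/mol and the 2-fluorophenyl member's by +5.1 kcal/mol: the gap (the 2-fluorophenyl member's barrier less the (methoxycarbonyl)methyl member's) goes from +2.3 kcal/mol to +1.8 kcal/mol and so moves by 0.5 kcal/mol.

Among 522 counted pairs that 364 reactions of the class form, 5.1 kcal/mol is the median size of a barrier's move and 0.4 kcal/mol that of a gap's; eight of ten gaps move by 0.8 kcal/mol or less; among the 284 pairs with a called gap at B3LYP-D3(BJ)/def2-SVP the order is the same at ωB97M-V/def2-TZVP for 243, the other way round for none and too close to call for 41; the count takes in this pair too.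

When a further pair of the class is taken up, the gap at ωB97M-V/def2-TZVP is estimated as the gap at B3LYP-D3(BJ)/def2-SVP, plus or minus 0.8 kcal/mol in eight cases of ten; the barriers themselves move at least twice as far: 5.1 kcal/mol in the median against 0.4 kcal/mol; the 0.8 kcal/mol comes from the spread of the gaps' moves and says nothing of the error of either level.

For this pair the gap's move is 0.5 kcal/mol: within the 0.8 kcal/mol that covers eight cases of ten; the order of the two holds, with the (methoxycarbonyl)methyl member the lower at B3LYP-D3(BJ)/def2-SVP as at ωB97M-V/def2-TZVP.

How often such an estimate holds was counted on some computed cases of the class; for further cases it may hold less often.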